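Begin with the drawn structures: `[C:2](#[CH:7])COC(=O)C1N2C(=O)[C@H]([C@H]2SCC=1C)NC(=O)CCc1ccccc1.c1(OC)ccc(cc1)[N:3]=[N+:5]=[N-:8]>>CC1=C(N2[C@H](SC1)[C@@H](C2=O)NC(=O)CCc1ccccc1)C(OC[c:2]1[n:3](-c2ccc(OC)cc2)[n:5][n:8][cH:7]1)=O`. What can be read from them? The substrate carries a carbon-carbon triple bond on its ester arm. C7 bears a hydrogen, and C2 is joined to the methylene group next to the ester oxygen. The anisyl azide holds three nitrogens in a chain: N3 on the aromatic ring, N5 in the middle and N8 at the tip. Two new bonds appear on the right, C7-N8 and C2-N3. The product holds a five-membered triazole ring.

The drawing shows a cycloaddition of an azide to a terminal alkyne that gives the 1,5-triazole.

What can be said from the structures? The forecaster saw the structures, the changing bonds, the method and the questions, but no number. The forecaster judged that the ester oxygen, one methylene away, would give the triple bond only mild activation. It expected the methoxy group to do little to the barrier. The forecaster reasoned that the main cost would be bending the azide and the alkyne. Early bonding should repay that cost only in part. The aryl group next to C2 should add a small penalty. The forecaster concluded with one figure for the barrier. It reasoned that N8 and C7 were both unhindered, so C7-N8 should be the shorter forming bond. The forecaster mistakenly argued that N3 was the less nucleophilic nitrogen, though in an azide this substituted nitrogen is the more nucleophilic end. It expected C2-N3, with the ester arm on C2, to be the longer one.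

What does a sceptic need in order to test this? A calculation, and a statement of what kind.

The energies and coordinates are those of OrbMol v2 (a neural network potential). The potential was trained to match ωB97M-V with def2-TZVPD. Geometries and energies both carry a correction from a small network taught on like steps at the potential's target DFT level.

Gas-phase electronic energy is meant, measured from the complex of the two partners.

How high is the barrier? The computation yields a 24.7 kcal/mol barrier. The blind guess of 23.0 kcal/mol for the barrier lay 1.7 kcal/mol too low. The barrier starts from one arrangement and conformer of the partners, and a lower one is not ruled out.

And the balance of the whole step? The drawn step carries a -67.9 kcal/mol reaction energy, from start to end of the path.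

How far have the bonds changed at the transition state? GFN2-xTB gave the Wiberg bond orders and the charges. The forming bonds show C7-N8 with a bond order of 0.30 in the transition structure and C2-N3 with a bond order of 0.24. The triple bond and the azide chain show C7-C2 with a bond order of 2.58, N3-N5 with a bond order of 1.45 and N5-N8 with a bond order of 2.06.

What lengths do the new bonds reach? The closed ring has C7-N8 measuring 1.35 Å at the product end of the path and C2-N3 measuring 1.36 Å at the end of the path.

And at the saddle point? The optimised structure has a C7-N8 separation of 2.10 Å at the transition state. The guess of 1.98 Å for C7-N8 was 0.12 Å too short. For the remaining new bond, the transition state shows C2-N3 measuring 2.16 Å at the saddle point. The guess of 2.27 Å for C2-N3 lay 0.11 Å too long.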